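`COC(=O)[C@@]1(NC(C)=O)C[C@@H:9]2[N:8]=[N:4][C@H:3]1[CH:6]=[N:2]2>>COC(=O)[C@@]1(NC(C)=O)C[CH:9]=[N:2][CH:6]=[CH:3]1.[N:4]#[N:8]`

`CC[C@]1(C(=O)OC)C[C@@H:9]2[N:8]=[N:4][C@H:3]1[CH:6]=[N:2]2>>CC[C@]1(C(=O)OC)C[CH:9]=[N:2][CH:6]=[CH:3]1.[N:4]#[N:8]`

Each of the two reactions drawn here, read from left to right, is a retro-Diels-Alder loss of dinitrogen from the bridged adduct of an azine and an alkene or allene.

The single change between the two structures is one substituent on a quaternary ring carbon: the acetamido member carries an acetamido group there, joined through its nitrogen, and the ethyl member carries an ethyl group. That same carbon holds the methyl ester in both members, and the rest of the skeleton is identical. Each starting material is a bridged bicycle with C3 and C9 as its bridgeheads. Three bridges of two atoms each run between those bridgeheads. One bridge is N4 and N8, double-bonded to each other. Another is C6 and N2, also joined by a double bond. The third is the quaternary carbon and a ring methylene, with the quaternary carbon bonded to C3 and the methylene bonded to C9. The changed group therefore sits next to a reacting atom, on the neighbour of C3, and the ester shares that position. In both members, C3-N4 and N8-C9 break, and no bond forms between atoms that were apart. N4-N8 becomes the triple bond of dinitrogen. C3-C6 rises to a double bond, C9-N2 rises to a double bond, and N2-C6 drops to a single bond. The products are dinitrogen and a six-membered ring with one nitrogen and five carbons. That ring keeps the quaternary carbon with its ester and its varied group.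

The two barriers have the same kind of zero: the reactant at its lowest located minimum; a gap is called only where it is larger than 1.0 kcal/mol; the numbers compared are barriers at B3LYP-D3(BJ)/def2-SVP in the gas phase; both kinds of energy are computed on one set of geometries, optimised at B3LYP-D3(BJ)/def2-SVP, with the harmonic frequencies from there; a free energy here means 298.15 K and an ideal gas at 1 atm for every molecule.

For the acetamido member the barrier in electronic energy is 7.0 kcal/mol, for the ethyl member it is 8.1 kcal/mol; the gap is 1.1 kcal/mol, and the lower barrier is the acetamido member's.

In free energy the calculation gives 5.0 kcal/mol for the acetamido member and 6.1 kcal/mol for the ethyl member, a gap of 1.1 kcal/mol with the acetamido member as the lower.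

From electronic energy to free energy the acetamido member's barrier moves by -2.0 kcal/mol and the ethyl member's by -2.0 kcal/mol: taken as the ethyl member's barrier less the acetamido member's, the gap is +1.1 kcal/mol before the change and after, the same to the tenth.

With 416 pairs of 385 reactions of this class counted, a single barrier moves by a median of 2.2 kcal/mol, the gap of a pair by a median of 0.1 kcal/mol, signs left aside; eight of ten gaps stay within 0.3 kcal/mol; of the 71 pairs whose gap is called in electronic energy, the order in free energy is the same in 44, the reverse in none and too close to call in 27; this pair is among those counted.

Where a further pair of the class comes in, take the gap in electronic energy as the estimate of the gap in free energy, usually to within 0.3 kcal/mol; a barrier by itself moves by 2.2 kcal/mol in the median, at least twice as far as a gap (0.1 kcal/mol); how true the harmonic treatment is lies outside these numbers.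

This pair's own move of the gap, 0.0 kcal/mol, lies within the 0.3 kcal/mol that covers eight cases of ten; the pair's order holds: the acetamido member has the lower barrier in electronic energy and in free energy.

How often such an estimate holds was counted on some computed cases of the class; for further cases it may hold less often.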